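What can be read off the drawn structures? The diene `[CH2:3]=[CH:6]/[CH:8]=[CH:5]\Cl` carries a chlorine on its end carbon C5, while its other end, C3, is a plain methylene. In `[CH2:9]=[CH:7]C=O` the aldehyde group sits on C7, and C9 is the free methylene end. The product `O=C[C@@H]1CC=C[C@H](Cl)C1` is a ring of six carbons.

Which bonds must change? C3-C7 forms and C5-C9 forms. C6-C8 rises to a double bond. C3-C6 drops to a single bond, and so do C8-C5 and C7-C9. At the transition state the reacting atoms form a ring of six, in the exo arrangement, with the aldehyde's carbonyl group s-cis to the C7-C9 double bond.

What would one expect from the structures alone? The forecaster reasoned that sigma bonds are bought with pi bonds, so the step should release a good deal of energy. It thought that the closed ring and the chlorine's placement on the diene would take a little of that back. The forecaster judged the chlorine a weak influence on the diene. It reasoned that the aldehyde group pulls electron density from the alkene and should ease the climb compared with a plain alkene. The exo arrangement was expected to add somewhat to the climb.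

How high is the saddle point? A convention comes first: energies are given in electronic energy at ωB97M-V/def2-TZVP//B3LYP-D3(BJ)/def2-SVP in the gas phase, unless something else is named, and a barrier is counted from the separated molecules. For this step the calculation gives a barrier of 25.7 kcal/mol in electronic energy above the separated molecules at ωB97M-V/def2-TZVP//B3LYP-D3(BJ)/def2-SVP in the gas phase. On the climb, the blind forecast of 19.5 kcal/mol for the barrier in electronic energy above the separated molecules at ωB97M-V/def2-TZVP//B3LYP-D3(BJ)/def2-SVP in the gas phase was 6.2 kcal/mol too low.

What does the step give back? The two sides are separated by a reaction energy of -45.7 kcal/mol in electronic energy between the separate, relaxed molecules of the two sides at ωB97M-V/def2-TZVP//B3LYP-D3(BJ)/def2-SVP in the gas phase. The blind forecast of -39.0 kcal/mol for the reaction energy in electronic energy between the separate, relaxed molecules of the two sides at ωB97M-V/def2-TZVP//B3LYP-D3(BJ)/def2-SVP in the gas phase was 6.7 kcal/mol too high.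

What happens on passing to other kinds of energy? With zero-point energy the same saddle point has a barrier of 27.7 kcal/mol in electronic energy with zero-point energy above the separated molecules at ωB97M-V/def2-TZVP//B3LYP-D3(BJ)/def2-SVP in the gas phase. Next in line stands a barrier of 26.7 kcal/mol in enthalpy above the separated molecules at ωB97M-V/def2-TZVP//B3LYP-D3(BJ)/def2-SVP in the gas phase.

The free energy of activation is the difference in free energy between the transition state and the chosen starting point, thermal and entropic terms included. Here it comes out as a barrier of 40.9 kcal/mol in free energy (harmonic, 1 atm) above the separated molecules at ωB97M-V/def2-TZVP//B3LYP-D3(BJ)/def2-SVP in the gas phase. Changing the standard state leaves a barrier of 39.0 kcal/mol in free energy (harmonic, 1 M) above the separated molecules at ωB97M-V/def2-TZVP//B3LYP-D3(BJ)/def2-SVP in the gas phase. Treating the low modes after Grimme yields a barrier of 39.2 kcal/mol in free energy (low modes after Grimme, 1 M) above the separated molecules at ωB97M-V/def2-TZVP//B3LYP-D3(BJ)/def2-SVP in the gas phase.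

From where is the count taken? The two partners can also form a complex, and from that point the step has a barrier of 23.4 kcal/mol in electronic energy above the complex of the two partners at ωB97M-V/def2-TZVP//B3LYP-D3(BJ)/def2-SVP in the gas phase.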